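`[SiH3:4][CH2:7][CH2:6][F:5]`

The bonds on our board today are Si4-F5, Si4-C7, C6-F5 and C7-C6, and this is the reaction that holds them: `[SiH3:4][CH2:7][CH2:6][F:5]>>[SiH3:4][F:5].[CH2:7]=[CH2:6]`. As drawn, from left to right, this step is a four-centre beta-elimination of a 2-substituted ethylsilane.

What goes in? One molecule, `[F:5][CH2:6][CH2:7][SiH3:4]`, an ethylsilane with a fluorine on the carbon that is not bonded to silicon. Read its chain from one end and you meet Si4, then C7, then C6, then F5. What comes out? Two molecules: the fluorosilane `F[SiH3]` and ethene `C=C`. Every species is neutral as drawn.

Now take the bonds one at a time, and keep your eye on the labels. Si4-C7 breaks: the silicon parts from the carbon chain. C6-F5 breaks: the fluorine parts from carbon as well. Si4-F5 forms, a new bond between two atoms that share no bond in the reactant; as drawn, C7 and C6 stand between them. C7-C6 rises to a double bond. Count them up for yourself: two bonds break, one forms, and one changes its order.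

Which atoms take part, then? You have four of them: Si4, C7, C6 and F5. And what does each one carry? Si4 bears three hydrogens, and its fourth bond goes to C7. C7 bears two hydrogens and is bonded to Si4 and C6. C6 bears two hydrogens and is bonded to C7 and F5. F5 is bonded to C6 alone.

Is there anything else on the chain? You will search in vain: the reactant has no alkyl group, no aryl group, no second halogen and no ring. What about the hydrogens? Look at the products. Si4 keeps its three hydrogens in the fluorosilane, and C7 and C6 keep two each in ethene, so no hydrogen moves in this step.

That leaves one question for you. A path has been followed from the saddle point down to both ends: how far along that path does the saddle point of this step lie, and where does that stand among the steps of its class?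

A bond's progress is the share made of its change in Wiberg bond order from end to end of the path; the energies, electronic, in the gas phase, at B3LYP-D3(BJ)/def2-SVP, count from the minimum at the reactant end of the path. This step's barrier is 36.2 kcal/mol and its reaction energy -10.8 kcal/mol. At the saddle point Si4-F5 measures 1.87 Å (bond order 0.37), Si4-C7 measures 2.15 Å (bond order 0.51) and C6-F5 measures 1.84 Å (bond order 0.37). There the three forming and breaking bonds have come 52% of their way on the mean; in its class, 33 steps computed alike, the median is 54% and eight of ten lie between 52% and 58%: this step lies at the lower edge of that span, within a point of its end. Cut in two at their median reaction energy, -6.3 kcal/mol, these steps stand so: the more downhill half has its saddle points at a median of 54%, the other half at 55%: within a point of each other: in this class the two halves do not part; this step is of the more downhill half. Its class beside two others computed alike, in the order of their median reaction energies; each gives that median and the median of how far the bonds have come at the saddle points: 74 steps of the kind an oxidation of a sulfide or thiophene at sulfur by a peracid: -41.7 kcal/mol, 26%; this step's own class, 33 steps: -6.3 kcal/mol, 54%; 108 steps of the kind a retro-Diels-Alder loss of an alkene from a bicyclooctadiene to an arene: -5.2 kcal/mol, 51%. Within 4 points of the median of this step's class: there lie eight of ten or more of its steps, and so much a next step of the class has to allow for. At the more reliable ωB97M-V/def2-TZVP the median reaction energy for the oxidation of a sulfide or thiophene at sulfur by a peracid would be about -52 kcal/mol in place of -41.7 kcal/mol.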